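Start with the bonds that have to be made and broken, and read them off the atom labels in this reaction: `C[C@:7]12[CH:5]=[CH:6][C@H:8]([C:4](=O)[O:9]1)[C:11](CO)=[CH:1]2>>C[c:7]1[cH:5][cH:6][cH:8][c:11](CO)[cH:1]1.O=[C:4]=[O:9]`. As drawn, from left to right, this step is a retro-Diels-Alder loss of carbon dioxide from the bicyclic adduct of a 2-pyrone and an alkyne. What has to break? Two bonds, C8-C4 and C7-O9, and no bond forms between atoms that were apart. What are you looking at in the reactant `C[C@:7]12[CH:5]=[CH:6][C@H:8]([C:4](=O)[O:9]1)[C:11](CO)=[CH:1]2`? It has a six-membered carbon ring, C7, C5, C6, C8, C11 and C1, with double bonds at C6-C5 and C11-C1. A lactone bridge spans C7 and C8: C8 is bonded to the carbonyl carbon C4, C4 to the oxygen O9, and O9 to C7. What sits at the reacting atoms? C7 bears a methyl group and C8 bears one hydrogen. C11, next to C8, bears a hydroxymethyl group. And the products? The bridge leaves as carbon dioxide, `O=[C:4]=[O:9]`, in which O9-C4 rises to a double bond. What remains is `Cc1cccc(CO)c1`: the six ring carbons now make a benzene ring. Geometries from B3LYP-D3(BJ)/def2-SVP; on them electronic energies in the gas phase, barriers from the reactant at its lowest located minimum. This step's barrier reads 10.7 kcal/mol at B3LYP-D3(BJ)/def2-SVP and 10.2 kcal/mol at B3LYP-D3(BJ)/def2-TZVP, a move by -0.5 kcal/mol. For that change the class's median is -1.6 kcal/mol over 357 steps computed alike; eight of ten lie between -2.0 kcal/mol and -1.3 kcal/mol; this step lies over the upper end of that span. For a next step computed alike expect the barrier at B3LYP-D3(BJ)/def2-TZVP within 0.4 kcal/mol of its barrier at B3LYP-D3(BJ)/def2-SVP plus the class's median: the sum lay that near in eight of ten or more of the steps counted. If nothing is added, this step's barrier at B3LYP-D3(BJ)/def2-SVP is 0.5 kcal/mol off the one at B3LYP-D3(BJ)/def2-TZVP; adding the median gives 9.1 kcal/mol and leaves 1.1 kcal/mol: outside the allowance; on this step the median added makes the miss larger, not smaller. The 357 steps counted include this step.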